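`[cH:3]1[cH:11][n:7][n:1][cH:5][n:8]1.CC(C)(C)[CH:6]=[CH2:10]>>CC(C)(C)[C@H:6]1[C@@H:5]2[N:1]=[N:7][C@@H:11]([CH:3]=[N:8]2)[CH2:10]1`

`[cH:3]1[cH:11][n:7][n:1][cH:5][n:8]1.CC(=O)N[CH:6]=[CH2:10]>>CC(=O)N[C@H:6]1[C@@H:5]2[N:1]=[N:7][C@@H:11]([CH:3]=[N:8]2)[CH2:10]1`

The two reactions shown share their class: either one, taken from left to right as drawn, is a Diels-Alder reaction of an azine with an alkene or allene.

Same in both: the left-hand side is a six-membered ring, running C3, C11, N7, N1, C5, N8, plus a separate alkene with its double bond between C6 and C10, where C10 is the methylene end. The right-hand side is one molecule, a bicycle. Two bonds form, the same two in the tert-butyl member and the acetamido member: C11-C10 and C5-C6. C10 and C6 then make a two-carbon bridge across the ring, from C11 to C5. C10-C6 drops to a single bond. Inside the ring, the drawing of the left-hand side is gone: N7-N1 and C3-N8 are double bonds on the right, while C11-N7, N1-C5, C3-C11 and C5-N8 are single bonds there.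

One group differs, the one on C6. The tert-butyl member has a tert-butyl group there, bonded through its quaternary carbon; the acetamido member has an acetamido group, bonded through its nitrogen. On each side the group stands directly on C6, an atom whose bonds change: on the left C6 is an alkene carbon, on the right a bridge atom bonded to C5. The group's own atoms have no bond that changes.

For both members the reaction energy is taken between the separate, relaxed molecules of the two sides, right-hand side less left-hand side; neither the level nor the medium changes: each number is a reaction energy at B3LYP-D3(BJ)/def2-SVP in the gas phase; the four numbers rest on the structures optimised at B3LYP-D3(BJ)/def2-SVP, on which the harmonic frequencies are computed at the same level; lower means further towards the negative; at 1.0 kcal/mol or less apart, two reaction energies are too close to call; each free energy is that of ideal gases at 1 atm and 298.15 K; where two molecules become one, the free motion of two is traded for vibration in one, and the entropy so lost puts the reaction energy in free energy above the electronic one.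

For the reaction energy in electronic energy the calculation returns -15.5 kcal/mol for the tert-butyl member and -11.7 kcal/mol for the acetamido member; the two differ by 3.8 kcal/mol, with the tert-butyl member the lower.

Taken in free energy, the reaction energy is 3.1 kcal/mol in the tert-butyl member's case and 5.4 kcal/mol in the acetamido member's, so that the tert-butyl member lies 2.3 kcal/mol lower.

Subtracting the tert-butyl member's reaction energy from the acetamido member's gives the energy of a formal exchange: the acetamido member's reaction forwards, the tert-butyl member's backwards.

The step from electronic energy to free energy changes the reaction energy of the tert-butyl member by +18.6 kcal/mol and that of the acetamido member by +17.1 kcal/mol: the difference goes from +3.8 kcal/mol to +2.3 kcal/mol, a change of 1.5 kcal/mol.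

For 319 counted pairs from 277 reactions of the class, the median sizes are 18.9 kcal/mol for the shift of a reaction energy and 0.6 kcal/mol for the change of a difference; in eight pairs out of ten the change stays at 1.1 kcal/mol or less; a lower member can be named in electronic energy in 233 pairs: in free energy the same member is lower in 213, the other in none, and the call is too close in 20; this pair is one of the pairs counted for the class.

On a further pair from this class, no correction is applied: the difference in electronic energy is taken over in free energy, and eight times out of ten that misses by 1.1 kcal/mol or less; in 213 of the 233 ranked pairs the lower member stays the same; one reaction energy alone shifts by 18.9 kcal/mol in the median, at least double the 0.6 kcal/mol of a difference; the accuracy of the harmonic treatment is not what these counts test.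

In this pair the difference changes by 1.5 kcal/mol, outside the rule's 1.1 kcal/mol; the ranking is the same both times: the tert-butyl member lies lower in electronic energy and in free energy.

How often such an estimate holds was counted on some computed cases of the class; for further cases it may hold less often.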